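Notes to self on the closure of `C=NCC(=O)O` to `OC12CN1CO2`. What the forecaster could see: the two drawn structures, the list of bonds that change, the method and the medium, and the questions asked. What it could see nothing of: any energy, any optimised geometry, any bond order or charge. Everything below up to the numbers is reasoning from the drawing alone.

Start with the drawing, `O[C:5](C[N:7]=[CH2:6])=[O:8]>>O[C:5]12C[N:7]1[CH2:6][O:8]2`. The reactant is an open chain. C5 carries a hydroxyl group and the doubly bonded O8, and a methylene group links C5 to N7, which is doubly bonded to the terminal methylene carbon C6. In the product C5-N7 is a new bond and C6-O8 is a new bond. C5-O8 drops to a single bond, and C6-N7 drops to a single bond. The product is bicyclic: C5, N7 and the linking methylene carbon make a three-membered ring, and C5, N7, C6 and O8 make a four-membered ring, with C5-N7 shared between them. At the saddle point the reacting atoms form a ring of four atoms.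

Now the forecaster's line of thought. The forecaster reasoned that the hydroxyl group should make C5 a poor partner for attack by nitrogen. It thought that N7 would be only a weak nucleophile, and that O8 would be a weaker one still toward C6. The forecaster argued that a four-centre closure of this kind should have poor orbital overlap during the approach. It reasoned that two small rings sharing an edge would be costly to build, so the product should lie high above the reactant. From both arguments the forecaster expected a high barrier. The forecaster inferred that a saddle point on such a climb should look like the product, with both new bonds already short. It expected C5-N7 to be the shorter of the two, since it judged the three-membered closure to be the more constrained motion and nitrogen the better nucleophile of the pair.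

On to the calculation, geometry before energy. The saddle point is characterised by a single imaginary frequency of 408i cm-1, and the path runs in one stage. For the nitrogen end of the four-membered ring, the optimised saddle point has C5-N7 at 1.98 Å at the transition state, against C5-N7 at 1.49 Å at the product end of the path. The blind forecast of 1.85 Å for C5-N7 at the transition state is 0.13 Å shorter than the calculated value and counts as a hit. At the oxygen end the same structure has C6-O8 at 1.54 Å, to be set beside C6-O8 at 1.44 Å at the product end of the path. On this second distance, the blind forecast of 1.95 Å for C6-O8 at the transition state is 0.41 Å longer than the calculated value. The forecaster's guess that C5-N7 would be shorter than C6-O8 at the transition state does not hold.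

Lengths are one gauge of how far a bond has come, bond orders another. A convention to fix for these notes: by bond order is meant the Wiberg bond order in the IAO basis, by charge the IAO charge, at B3LYP-D3(BJ)/def2-SVP. For the two new bonds, the bond order of C6-O8 at the transition state, 0.75, is larger than that of C5-N7, 0.38. Counted as progress, C5-N7 has covered 43% of the way to its product bond order at the transition state, while C6-O8 has covered 81% of the way to its product bond order. The other two bonds of the four-atom ring show a C5-O8 bond order of 1.19 and a C6-N7 bond order of 1.15. Worth keeping for later as well: on average the two forming bonds stand at 62% of their change in bond order, and the calculation assigns a synchronicity of 0.70 at the transition state. The charge on nitrogen is also worth a line: there is N7 with a charge of -0.24 e at the reactant end of the path and N7 with a charge of -0.50 e at the transition state. Where the saddle point sits on the path is the next question, and here the blind forecast that the transition state would be late holds: the transition state is late.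

Last the energies. Convention again, so I do not mix things up when I reread this: barriers are counted from the minimum at the reactant end of the path; unless something else is named they are given in electronic energy, in the gas phase, at M06-2X/def2-TZVP//B3LYP-D3(BJ)/def2-SVP. The two ends of the path are separated by a reaction energy of 43.2 kcal/mol in electronic energy between the minima at the two ends of the path at M06-2X/def2-TZVP//B3LYP-D3(BJ)/def2-SVP in the gas phase. The climb to the saddle point comes out as a barrier of 60.1 kcal/mol in electronic energy above the minimum at the reactant end of the path at M06-2X/def2-TZVP//B3LYP-D3(BJ)/def2-SVP in the gas phase. Set against that number, the blind forecast of 56.0 kcal/mol for the barrier in electronic energy above the minimum at the reactant end of the path at M06-2X/def2-TZVP//B3LYP-D3(BJ)/def2-SVP in the gas phase lies 4.1 kcal/mol under the calculated value.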